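`C[C:8]1=[C:10](c2ccncc2)[C:9](=[O:3])[C:6](=[O:1])[O:7]1`

The five-membered ring of the reactant holds O7, C6, C9, C10 and C8. C6 carries the exocyclic oxygen O1 and lies between the ring oxygen O7 and C9. C9 carries O3, so two carbonyl groups stand side by side in the ring. C8 is bonded to O7 and bears a methyl group, and C10 is double-bonded to C8 and bears a pyridyl group. The step as drawn is `C[C:8]1=[C:10](c2ccncc2)[C:9](=[O:3])[C:6](=[O:1])[O:7]1>>C[C:8]([C:10](c1ccncc1)=[C:9]=[O:3])=[O:7].[C-:6]#[O+:1]`. As drawn, from left to right, this step is a loss of carbon monoxide from a furan-2,3-dione to an alpha-oxoketene.

Two bonds break, O7-C6 and C6-C9, and C6 departs with O1 as carbon monoxide. In the drawing, O7-C8 rises to a double bond, C9-C10 rises to a double bond, C6-O1 rises to a triple bond, and C10-C8 drops to a single bond. O7 thus ends as a carbonyl oxygen on C8, while C10, C9 and O3 form the ketene unit.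

The forecaster reasoned that the adjacent carbonyl carbons C6 and C9 were electron poor and weakly bonded. It reasoned that the loss of C6 should therefore be a natural fragmentation. The forecaster judged that moderate heating would be needed. For the balance of the step, the forecaster reasoned that two broken sigma bonds would be set against the very strong triple bond of carbon monoxide and the new ketene. It thought that the lost ring conjugation would be partly repaid by the new conjugation of the open chain. The forecaster concluded that the products would lie above the reactant.

For the numbers that follow, energies are given in electronic energy at ωB97M-V/def2-TZVP//B3LYP-D3(BJ)/def2-SVP in the gas phase, unless something else is named, and a barrier is counted from the reactant at its lowest located minimum. The calculation finds a 31.1 kcal/mol barrier in electronic energy above the reactant at its lowest located minimum at ωB97M-V/def2-TZVP//B3LYP-D3(BJ)/def2-SVP in the gas phase. The blind forecast of 33.0 kcal/mol for the barrier in electronic energy above the reactant at its lowest located minimum at ωB97M-V/def2-TZVP//B3LYP-D3(BJ)/def2-SVP in the gas phase was 1.9 kcal/mol too high, which counts as a hit.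

This first figure is only one way of quoting the same saddle point. Zero-point energy is the vibrational energy that a molecule keeps even in its lowest vibrational state. With this term included, the calculation has a 28.0 kcal/mol barrier in electronic energy with zero-point energy above the reactant at its lowest located minimum at ωB97M-V/def2-TZVP//B3LYP-D3(BJ)/def2-SVP in the gas phase. The next kind of energy brings a 28.9 kcal/mol barrier in enthalpy above the reactant at its lowest located minimum at ωB97M-V/def2-TZVP//B3LYP-D3(BJ)/def2-SVP in the gas phase. The kind after that yields a 26.4 kcal/mol barrier in free energy (harmonic, 1 atm) above the reactant at its lowest located minimum at ωB97M-V/def2-TZVP//B3LYP-D3(BJ)/def2-SVP in the gas phase. Another treatment of the low modes yields a 27.0 kcal/mol barrier in free energy (low modes after Grimme, 1 atm) above the reactant at its lowest located minimum at ωB97M-V/def2-TZVP//B3LYP-D3(BJ)/def2-SVP in the gas phase. Under the other standard state, the two treatments give a 26.4 kcal/mol barrier in free energy (harmonic, 1 M) above the reactant at its lowest located minimum at ωB97M-V/def2-TZVP//B3LYP-D3(BJ)/def2-SVP in the gas phase and a 27.0 kcal/mol barrier in free energy (low modes after Grimme, 1 M) above the reactant at its lowest located minimum at ωB97M-V/def2-TZVP//B3LYP-D3(BJ)/def2-SVP in the gas phase.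

The count may also begin elsewhere. A second starting point enters with a 31.1 kcal/mol barrier in electronic energy above the minimum at the reactant end of the path at ωB97M-V/def2-TZVP//B3LYP-D3(BJ)/def2-SVP in the gas phase.

The step closes with a reaction energy of 15.5 kcal/mol in electronic energy between the minima at the two ends of the path at ωB97M-V/def2-TZVP//B3LYP-D3(BJ)/def2-SVP in the gas phase. Beside it stands a reaction energy of 22.7 kcal/mol in electronic energy between the minima at the two ends of the path at B3LYP-D3(BJ)/def2-SVP in the gas phase. The calculation also yields a reaction energy of 16.9 kcal/mol in electronic energy between the separate, relaxed molecules of the two sides at ωB97M-V/def2-TZVP//B3LYP-D3(BJ)/def2-SVP in the gas phase. As for the balance of the step, the blind forecast of 8.0 kcal/mol for the reaction energy in electronic energy between the separate, relaxed molecules of the two sides at ωB97M-V/def2-TZVP//B3LYP-D3(BJ)/def2-SVP in the gas phase was 8.9 kcal/mol too low.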